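`C[CH:6]([N:8]=[O:5])/[C:7](N)=[N:3]\O`

Which bonds have to be made and which broken among N3, N8 and C6 in `C[CH:6]([N:8]=[O:5])/[C:7](N)=[N:3]\O>>C/[CH:6]=[C:7](\N)[N:3](O)[N:8]=[O:5]`? In this step a nitrogen-nitrogen bond forms, a carbon-nitrogen bond breaks, a carbon-carbon single bond becomes a double bond and a carbon-nitrogen double bond becomes a single bond; the steps of its class, steps that start from one molecule, taken from a public data set and computed anew, all share this pattern of bonds between the same elements. Membership goes by the changing bonds and by which of them share an atom, not by what else the molecule bears; the largest member has 9 non-hydrogen atoms.

What does the reactant hold at these atoms? It is an open chain. C6 bears a methyl group, one hydrogen and a nitroso group, attached through N8, with O5 double-bonded to N8. C6 is also joined to C7, which bears an amino group and stands double-bonded to N3. N3 bears a hydroxyl group.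

Which labelled bonds change, and how? N3-N8 forms as the new bond between the two nitrogens, and C6-N8 breaks. C6-C7 rises to a double bond. C7-N3 drops to a single bond.

What is new in the product? The nitroso group now stands on N3, which bears three single bonds: to C7, to the hydroxyl oxygen and to N8. C6 carries its methyl group and hydrogen on a new carbon-carbon double bond, and C7 holds the amino group and N3 on the other end of it. The product is an open chain as well.

What shape do the reacting atoms take on the way? At the saddle point four of the five labelled atoms form a ring, and the fifth lies outside it.

The geometries come from B3LYP-D3(BJ)/def2-SVP; the barriers, electronic energies in the gas phase, count from the minimum at the reactant end of the path. 28.3 kcal/mol at B3LYP/def2-SVP, 27.8 kcal/mol at B3LYP-D3(BJ)/def2-SVP: this step's barrier moves by -0.5 kcal/mol between the two. In its class, 67 steps computed alike, the same change comes to -0.4 kcal/mol in the median and to between -1.0 kcal/mol and 0.0 kcal/mol in eight of ten: this step lies inside that span. A small median move, -0.4 kcal/mol: what counts on a next step of this class computed alike is the allowance, 0.6 kcal/mol around the barrier at B3LYP/def2-SVP with the median added: it held in eight of ten or more of these steps. If nothing is added, this step's barrier at B3LYP/def2-SVP is 0.5 kcal/mol off the one at B3LYP-D3(BJ)/def2-SVP; once the median is added the distance is 0.1 kcal/mol (the sum: 27.9 kcal/mol): within the allowance. This step is one of the 67 steps counted. This step's barrier is better taken from ωB97M-V/def2-TZVP, which on the same geometries gives 36.6 kcal/mol.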